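The step as drawn is `C[N+:3](=[CH2:4])[CH-:8]/[C:7](C)=[C:10](/c1ncco1)[CH3:6]>>C[N:3]([CH3:4])/[CH:8]=[C:7](/C)[C:10](c1ncco1)=[CH2:6]`. Start with what sits around the reacting atoms. C4 is a bare methylene end on N3, and N3 also carries a methyl group and the formal positive charge. N3 is joined as well to C8, a carbon with one hydrogen and the formal negative charge. C8 leads on to C7, which bears a methyl group and a double bond to C10. C10 carries two groups: the methyl group C6, which holds H6, and a five-membered ring with one nitrogen and one oxygen, attached through the carbon between those two atoms.

The step drawn here, read from left to right, is a [1,6] shift of hydrogen from a methyl group, cis to the dipole on the far carbon of the vinyl group, to the methylene end of a vinyl azomethine ylide, giving an N-methyl-1-aminodiene.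

Reading the two sides against each other, H6-C4 forms and H6-C6 breaks. C6-C10 rises to a double bond, and so does C7-C8. C10-C7 drops to a single bond, and so does N3-C4. The product has a new methyl group on N3, and both formal charges are gone.

How high is the barrier to this hydrogen move? How far does that number shift with the kind of energy quoted, and how far with the method?

The level is ωB97M-V/def2-TZVP//B3LYP-D3(BJ)/def2-SVP in the gas phase, the energies are given in electronic energy and a barrier is counted from the minimum at the reactant end of the path, unless something else is named. The hydrogen's passage across the molecule meets a 6.5 kcal/mol barrier at ωB97M-V/def2-TZVP//B3LYP-D3(BJ)/def2-SVP in the gas phase, in electronic energy, above the minimum at the reactant end of the path.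

Now the same saddle point, one kind of energy at a time. The first entry beside it is a 4.5 kcal/mol barrier at ωB97M-V/def2-TZVP//B3LYP-D3(BJ)/def2-SVP in the gas phase, in electronic energy with zero-point energy, above the minimum at the reactant end of the path. Enthalpy comes next, with a 3.9 kcal/mol barrier at ωB97M-V/def2-TZVP//B3LYP-D3(BJ)/def2-SVP in the gas phase, in enthalpy, above the minimum at the reactant end of the path. Free energy gives a 5.2 kcal/mol barrier at ωB97M-V/def2-TZVP//B3LYP-D3(BJ)/def2-SVP in the gas phase, in free energy (harmonic, 1 atm), above the minimum at the reactant end of the path. A separate treatment of the low modes gives a 5.1 kcal/mol barrier at ωB97M-V/def2-TZVP//B3LYP-D3(BJ)/def2-SVP in the gas phase, in free energy (low modes after Grimme, 1 atm), above the minimum at the reactant end of the path.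

The standard state of a free energy is the reference pressure or concentration at which every species is counted, and for a dissolved species it is a fixed molar concentration. On the molar standard state, the calculation has a 5.2 kcal/mol barrier at ωB97M-V/def2-TZVP//B3LYP-D3(BJ)/def2-SVP in the gas phase, in free energy (harmonic, 1 M), above the minimum at the reactant end of the path. The low-mode treatment on that standard state gives a 5.1 kcal/mol barrier at ωB97M-V/def2-TZVP//B3LYP-D3(BJ)/def2-SVP in the gas phase, in free energy (low modes after Grimme, 1 M), above the minimum at the reactant end of the path.

Next, keep the geometries and change the method. With the saddle point and the minima on both sides kept as optimised at B3LYP-D3(BJ)/def2-SVP, the barrier in electronic energy above the minimum at the reactant end of the path in the gas phase comes to 4.2 kcal/mol at B3LYP-D3(BJ)/def2-SVP, 6.6 kcal/mol at M06-2X/def2-TZVP, 3.7 kcal/mol at ωB97X-D/def2-SVP, 5.7 kcal/mol at ωB97X-D/def2-TZVP and 6.5 kcal/mol at ωB97M-V/def2-TZVP. Each of these can be set against the method that made the geometries. Going from B3LYP-D3(BJ)/def2-SVP to ωB97X-D/def2-SVP//B3LYP-D3(BJ)/def2-SVP, in electronic energy in the gas phase, moves the barrier, counted from the minimum at the reactant end of the path, by 0.5 kcal/mol: the two values count as about the same. With the basis set of the same functional changed, going from B3LYP-D3(BJ)/def2-SVP to ωB97X-D/def2-TZVP//B3LYP-D3(BJ)/def2-SVP, in electronic energy in the gas phase, raises the barrier, counted from the minimum at the reactant end of the path, by 1.5 kcal/mol. The remaining comparison is this one: going from B3LYP-D3(BJ)/def2-SVP to M06-2X/def2-TZVP//B3LYP-D3(BJ)/def2-SVP, in electronic energy in the gas phase, raises the barrier, counted from the minimum at the reactant end of the path, by 2.4 kcal/mol.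

Solvent models come last. At B3LYP-D3(BJ)/def2-SVP, in electronic energy, a conductor-like polarizable continuum model of acetonitrile in place of the gas phase moves the barrier, counted from the minimum at the reactant end of the path, by 0.5 kcal/mol: the two values count as about the same. With the other model of that solvent, at B3LYP-D3(BJ)/def2-SVP, in electronic energy, the SMD (solvation model based on density) continuum model of acetonitrile in place of the gas phase moves the barrier, counted from the minimum at the reactant end of the path, by 0.5 kcal/mol: the two values count as about the same. Turning to the second solvent, at B3LYP-D3(BJ)/def2-SVP, in electronic energy, a conductor-like polarizable continuum model of toluene in place of the gas phase moves the barrier, counted from the minimum at the reactant end of the path, by 0.3 kcal/mol: the two values count as about the same. Its other model gives this: at B3LYP-D3(BJ)/def2-SVP, in electronic energy, the SMD (solvation model based on density) continuum model of toluene in place of the gas phase moves the barrier, counted from the minimum at the reactant end of the path, by 0.2 kcal/mol: the two values count as about the same.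

Where does the step lead?

The step has a reaction energy of -18.1 kcal/mol at B3LYP-D3(BJ)/def2-SVP in the gas phase, in electronic energy, between the minima at the two ends of the path. It also has a reaction energy of -23.2 kcal/mol at ωB97M-V/def2-TZVP//B3LYP-D3(BJ)/def2-SVP in the gas phase, in electronic energy, between the minima at the two ends of the path.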